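`CCC[C:3]1=[C:5](C#N)[C@@H:7]2O[C@H:6]1[CH:2]=[CH:1]2`

The propyl group stands on C3 and the cyano group on C5, the two ends of the ring double bond C5-C3. C3 is joined to the bridgehead C6 and C5 to the bridgehead C7, and an oxygen links the two bridgeheads. C6 and C7 also carry C2 and C1, the two unsubstituted carbons of the other double bond. Drawn in full, the step is `CCC[C:3]1=[C:5](C#N)[C@@H:7]2O[C@H:6]1[CH:2]=[CH:1]2>>CCC[c:3]1[c:5](C#N)[cH:7]o[cH:6]1.[CH:1]#[CH:2]`. The step drawn here, read from left to right, is a retro-Diels-Alder loss of an alkyne from a 7-oxanorbornadiene to a furan. Bonds C7-C1 and C6-C2 break, C1 and C2 leave as the alkyne, and the oxygen, C3, C5, C6 and C7 remain as the furan ring.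

Two opposing factors were expected to set the energy of the step. The forecaster reasoned that the pinched bicycle should gain by opening to the furan. The forecaster argued that two carbon-carbon single bonds are traded for one additional pi bond, and that this pi bond lands in a bare alkyne, but this count is mistaken, since the step also adds a pi bond in the furan. The forecaster concluded that this bond count outweighs the gain, so the fragmentation should stay uphill in electronic energy. The barrier was expected to lie above the products. The forecaster reasoned that the reverse addition of a reluctant diene to an unactivated alkyne should itself face a climb. It reasoned that this climb should stack on top of the uphill reaction energy.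

Barriers are counted from the reactant at its lowest located minimum; unless something else is named they are given in electronic energy, in the gas phase, at ωB97M-V/def2-TZVP//B3LYP-D3(BJ)/def2-SVP. The calculation gives a 43.5 kcal/mol barrier in electronic energy above the reactant at its lowest located minimum at ωB97M-V/def2-TZVP//B3LYP-D3(BJ)/def2-SVP in the gas phase. As for the height of this saddle point, the blind forecast of 38.0 kcal/mol for the barrier in electronic energy above the reactant at its lowest located minimum at ωB97M-V/def2-TZVP//B3LYP-D3(BJ)/def2-SVP in the gas phase came out 5.5 kcal/mol too low.

The same saddle point can be quoted in other kinds of energy. With zero-point energy included, the step shows a 40.4 kcal/mol barrier in electronic energy with zero-point energy above the reactant at its lowest located minimum at ωB97M-V/def2-TZVP//B3LYP-D3(BJ)/def2-SVP in the gas phase. The enthalpy scale has a 40.9 kcal/mol barrier in enthalpy above the reactant at its lowest located minimum at ωB97M-V/def2-TZVP//B3LYP-D3(BJ)/def2-SVP in the gas phase. The free energy of activation is the difference in free energy between the saddle point and the reactant, the quantity that enters the rate of the step. The harmonic treatment yields a 40.2 kcal/mol barrier in free energy (harmonic, 1 atm) above the reactant at its lowest located minimum at ωB97M-V/def2-TZVP//B3LYP-D3(BJ)/def2-SVP in the gas phase. Low modes after Grimme yield a 40.1 kcal/mol barrier in free energy (low modes after Grimme, 1 atm) above the reactant at its lowest located minimum at ωB97M-V/def2-TZVP//B3LYP-D3(BJ)/def2-SVP in the gas phase. Passing to the molar standard state brings a 40.2 kcal/mol barrier in free energy (harmonic, 1 M) above the reactant at its lowest located minimum at ωB97M-V/def2-TZVP//B3LYP-D3(BJ)/def2-SVP in the gas phase. The same standard state with the Grimme treatment brings a 40.1 kcal/mol barrier in free energy (low modes after Grimme, 1 M) above the reactant at its lowest located minimum at ωB97M-V/def2-TZVP//B3LYP-D3(BJ)/def2-SVP in the gas phase. On the geometry's level, going from electronic energy to free energy (low modes after Grimme, 1 M) at B3LYP-D3(BJ)/def2-SVP in the gas phase lowers the barrier, counted from the reactant at its lowest located minimum, by 3.4 kcal/mol.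

Turning to the level of theory, the barrier in electronic energy above the reactant at its lowest located minimum in the gas phase, always with the saddle point and the minima on both sides as optimised at B3LYP-D3(BJ)/def2-SVP, comes to 38.4 kcal/mol at B3LYP-D3(BJ)/def2-SVP, 40.2 kcal/mol at M06-2X/6-311+G(d,p), 42.5 kcal/mol at M06-2X/6-31G(d), 40.0 kcal/mol at M06-2X/def2-TZVP and 43.5 kcal/mol at ωB97M-V/def2-TZVP. Shift by shift, set against B3LYP-D3(BJ)/def2-SVP, M06-2X/6-31G(d)//B3LYP-D3(BJ)/def2-SVP raises the barrier, counted from the reactant at its lowest located minimum, by 4.1 kcal/mol, both in electronic energy in the gas phase. Next, set against B3LYP-D3(BJ)/def2-SVP, M06-2X/6-311+G(d,p)//B3LYP-D3(BJ)/def2-SVP raises the barrier, counted from the reactant at its lowest located minimum, by 1.8 kcal/mol, both in electronic energy in the gas phase. Likewise, set against B3LYP-D3(BJ)/def2-SVP, M06-2X/def2-TZVP//B3LYP-D3(BJ)/def2-SVP raises the barrier, counted from the reactant at its lowest located minimum, by 1.6 kcal/mol, both in electronic energy in the gas phase.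

The path closes with an 11.3 kcal/mol reaction energy in electronic energy between the minima at the two ends of the path at B3LYP-D3(BJ)/def2-SVP in the gas phase. It also has a 13.7 kcal/mol reaction energy in electronic energy between the minima at the two ends of the path at ωB97M-V/def2-TZVP//B3LYP-D3(BJ)/def2-SVP in the gas phase. The separated products show an 18.1 kcal/mol reaction energy in electronic energy between the separate, relaxed molecules of the two sides at ωB97M-V/def2-TZVP//B3LYP-D3(BJ)/def2-SVP in the gas phase. The blind forecast of 12.0 kcal/mol for the reaction energy in electronic energy between the separate, relaxed molecules of the two sides at ωB97M-V/def2-TZVP//B3LYP-D3(BJ)/def2-SVP in the gas phase came out 6.1 kcal/mol too low.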